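How high is the barrier of `CC(C)(C)[N+:2]([B-:5](Cl)(Cl)[CH2:7][CH:6]=[CH2:3])=[CH2:9]>>CC(C)(C)[N:2]([B:5](Cl)Cl)[CH2:9][CH2:3][CH:6]=[CH2:7]`, and how much does that number depend on the level of theory?

Begin with the bonds that have to change: C3-C9 forms and C7-B5 breaks. Now read the left side of the arrow atom by atom. B5 carries two chlorines and is joined to C7, the methylene end of the allyl group. C6 is the middle carbon of that group, and C3 is its terminal carbon, doubly bonded to C6. N2 carries the tert-butyl group, is joined to B5 and is doubly bonded to C9. On the right side, C6-C7 rises to a double bond, C3-C6 drops to a single bond, and N2-C9 drops to a single bond. The formal charges on N2 and B5 are gone as well. As drawn, from left to right, this step is a transfer of the allyl group from boron to the imine carbon within the adduct of an allylborane with an imine, over a ring of six, giving an aminoborane.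

At the saddle point the reacting atoms C3, C6, C7, B5, N2 and C9 form a ring of six, and its shape is a chair. That saddle point and the minima on both sides were optimised at B3LYP-D3(BJ)/def2-SVP. Two questions are open. How high does the saddle point stand above the reactant, and where does the product lie relative to the reactant? And what do the other levels give for those two quantities?

What follows is electronic energy at B3LYP-D3(BJ)/def2-SVP in the gas phase, with each barrier counted from the reactant at its lowest located minimum, wherever nothing else is named. The calculation gives a 7.9 kcal/mol barrier in electronic energy above the reactant at its lowest located minimum at B3LYP-D3(BJ)/def2-SVP in the gas phase. The whole step comes out with a -17.8 kcal/mol reaction energy in electronic energy between the reactant and the product, each at its lowest located minimum at B3LYP-D3(BJ)/def2-SVP in the gas phase.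

Each further level is a single point on those same structures. Take M06-2X/def2-TZVP next. This level yields a 10.0 kcal/mol barrier in electronic energy above the reactant at its lowest located minimum at M06-2X/def2-TZVP//B3LYP-D3(BJ)/def2-SVP in the gas phase. For the whole step it yields a -17.1 kcal/mol reaction energy in electronic energy between the reactant and the product, each at its lowest located minimum at M06-2X/def2-TZVP//B3LYP-D3(BJ)/def2-SVP in the gas phase. Set against B3LYP-D3(BJ)/def2-SVP, M06-2X/def2-TZVP//B3LYP-D3(BJ)/def2-SVP raises the barrier, counted from the reactant at its lowest located minimum, by 2.1 kcal/mol; both barriers are in electronic energy in the gas phase.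

The two remaining levels share one functional and differ in basis set. With ωB97X-D/6-311+G(d,p) the saddle point stands at a 9.8 kcal/mol barrier in electronic energy above the reactant at its lowest located minimum at ωB97X-D/6-311+G(d,p)//B3LYP-D3(BJ)/def2-SVP in the gas phase. The step itself carries a -18.0 kcal/mol reaction energy in electronic energy between the reactant and the product, each at its lowest located minimum at ωB97X-D/6-311+G(d,p)//B3LYP-D3(BJ)/def2-SVP in the gas phase. Set against B3LYP-D3(BJ)/def2-SVP, ωB97X-D/6-311+G(d,p)//B3LYP-D3(BJ)/def2-SVP raises the barrier, counted from the reactant at its lowest located minimum, by 1.9 kcal/mol; both barriers are in electronic energy in the gas phase.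

Last comes ωB97X-D/def2-TZVP, where the saddle point stands at a 10.0 kcal/mol barrier in electronic energy above the reactant at its lowest located minimum at ωB97X-D/def2-TZVP//B3LYP-D3(BJ)/def2-SVP in the gas phase. The step itself carries a -19.1 kcal/mol reaction energy in electronic energy between the reactant and the product, each at its lowest located minimum at ωB97X-D/def2-TZVP//B3LYP-D3(BJ)/def2-SVP in the gas phase. Set against B3LYP-D3(BJ)/def2-SVP, ωB97X-D/def2-TZVP//B3LYP-D3(BJ)/def2-SVP raises the barrier, counted from the reactant at its lowest located minimum, by 2.1 kcal/mol; both barriers are in electronic energy in the gas phase.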